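Consider the rearrangement `C[C:4](=O)[CH2:3][CH:9]1C[N:1]1O>>C[C:4](=O)[N:1](O)C[CH:9]=[CH2:3]`, in which one molecule gives one molecule. How high is the barrier, and what kind of transition state does the step have, judged by how far the changing bonds have come there? What follows is electronic energy at B3LYP-D3/TZVP in the gas phase wherever nothing else is named, with each barrier counted from the reactant as the data set optimised it on its own. The energies are the RGD1 data set's own, at B3LYP-D3/TZVP; the set assigned the saddle point to this reaction with a trained classifier and reports no path followed from it at a DFT level; bond orders and charges are ours, at B3LYP-D3(BJ)/def2-SVP on the data set's geometries. The data set lists this step in the opposite direction: the side told here as the reactant is the one that it lists as the product, and the barrier told here is counted from the data set's own energies of the saddle point and of that side.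

The solution begins with the drawn structures. The reactant `C[C:4](=O)[CH2:3][CH:9]1C[N:1]1O` holds a three-membered ring made of N1, C9 and one unlabelled methylene carbon; N1 carries a hydroxyl group. C9 bears a side chain in which the methylene C3 is bonded to the carbonyl carbon C4, and C4 carries the carbonyl oxygen and a methyl group. In the product `[CH2:3]=[CH:9]C[N:1](O)[C:4](C)=O` the small ring is gone. N1 keeps its hydroxyl group and its bond to the unlabelled methylene carbon, and it is now bonded to C4, so the acetyl group sits on nitrogen. C9 and C3 make up a terminal alkene.

Setting the two pictures side by side gives the list of changes. C4-C3 breaks. N1-C9 breaks, which opens the three-membered ring. N1-C4 forms. C9-C3 rises to a double bond. The four reacting atoms N1, C4, C3 and C9 are joined in a closed loop by these four bonds, so the reacting atoms form a ring of four atoms at the saddle point. No hydrogen changes its place.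

What are the distances in this four-membered ring? The calculation gives C4-C3 at 1.80 Å and N1-C9 at 2.10 Å and N1-C4 at 1.81 Å at the transition state. For the two bonds at nitrogen, N1-C4 at the transition state, 1.81 Å, is shorter than N1-C9, 2.10 Å.

How far has each bond changed at the saddle point? For what comes next, charges are IAO charges and bond orders are Wiberg bond orders in the IAO basis, at B3LYP-D3(BJ)/def2-SVP on the data set's geometries. For the two breaking bonds the calculation gives C4-C3 has made 39% of its change in bond order at the transition state, and N1-C9 has made 66% of its change in bond order. N1-C9 is further along than C4-C3 at the transition state. For the bond to the acetyl carbon, N1-C4 has made 51% of its change in bond order at the transition state. The future alkene bond appears as C9-C3 with a bond order of 1.25.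

Where does the charge sit while the acetyl group is shared by C3 and N1? The calculation puts 0.39 e on C4 and -0.33 e on C3.

What kind of transition state is this, then? Over the ring, the three forming and breaking bonds have made 52% of their change in bond order on average, and this is a central transition state.

How high is the saddle point? The calculation gives a barrier in electronic energy at B3LYP-D3/TZVP in the gas phase (above the reactant as the data set optimised it on its own) that comes to 49.3 kcal/mol. What does the exchange of bonds yield in energy? The calculation gives a -20.9 kcal/mol reaction energy in electronic energy at B3LYP-D3/TZVP in the gas phase (between the molecules of the two sides, each as the data set optimised it on its own). For the way back it gives a reverse barrier in electronic energy at B3LYP-D3/TZVP in the gas phase (above the product as the data set optimised it on its own) that comes to 70.2 kcal/mol.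

The answer: a barrier of 49.3 kcal/mol in electronic energy at B3LYP-D3/TZVP in the gas phase (above the reactant as the data set optimised it on its own); a central transition state.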